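`CC(=O)N(C)c1cccc(-[c:2]2[n:3][s:4][c:1](=O)[o:8]2)c1`

What has to happen in this ring for it to let go of carbon dioxide, and what can I carry from its barrier to a next step of the same kind?

Two bonds have to break, C2-O8 and S4-C1, in the reaction `CC(=O)N(C)c1cccc(-[c:2]2[n:3][s:4][c:1](=O)[o:8]2)c1>>CC(=O)N(C)c1cccc([C:2]#[N+:3][S-:4])c1.O=[C:1]=[O:8]`. The step drawn here, read from left to right, is a loss of carbon dioxide from a 1,3,4-oxathiazol-2-one to a nitrile sulfide.

Let us take the reactant piece by piece. It has one benzene ring with two substituents, meta to each other. One substituent is an amide nitrogen bearing a methyl group and an acetyl group, and none of its bonds changes in the reaction as drawn. The other is the five-membered ring, attached through C2. Going round this ring from C2 you meet N3, S4, C1 and O8, and O8 closes the ring back onto C2. So C2 carries the benzene ring and has N3 and O8 as its ring neighbours. C1 stands between S4 and O8 and bears a carbonyl oxygen outside the ring.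

Breaking C2-O8 and S4-C1 cuts the ring in two places, which gives two molecules. One holds C1 and O8 and is carbon dioxide: C1-O8 is drawn as a double bond there, and C1 bears O8 and the old carbonyl oxygen, each doubly bonded. The other keeps the benzene ring and its amide substituent. In it C2-N3 is drawn as a triple bond, N3 carries a formal positive charge, and S4, bonded to N3 alone, carries a formal negative charge.

Geometries from B3LYP-D3(BJ)/def2-SVP; on them electronic energies in the gas phase, barriers from the reactant at its lowest located minimum. This step's barrier reads 34.1 kcal/mol at B3LYP/def2-SVP and 33.7 kcal/mol at B3LYP-D3(BJ)/def2-SVP, a move by -0.4 kcal/mol. The class's own record, 170 steps computed alike: a median move of -0.2 kcal/mol, eight of ten from -0.4 kcal/mol to -0.1 kcal/mol: this step lies at the lower edge of that span. A small median move, -0.2 kcal/mol: what counts on a next step of this class computed alike is the allowance, 0.2 kcal/mol around the barrier at B3LYP/def2-SVP with the median added: it held in eight of ten or more of these steps. This step's own sum, 33.9 kcal/mol, misses its barrier at B3LYP-D3(BJ)/def2-SVP by 0.2 kcal/mol: within the allowance; with nothing added the two barriers lie 0.4 kcal/mol apart; this step is itself among the 170 steps counted. On the same geometries the more reliable ωB97M-V/def2-TZVP gives this step a barrier of 41.3 kcal/mol.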